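`[H]/N=[C:1](\[C:7](N)=[C:5](N)N)[CH2:2]C`

A: Start with the ring in which the bonds change: at the saddle point the reacting atoms C1, C7, C5 and C2 form a ring of four atoms. The step is `[H]/N=[C:1](\[C:7](N)=[C:5](N)N)[CH2:2]C>>C[CH2:2][C:5](N)(N)[C:7](N)=[C:1]=N`.

B: Read it off the reactant for me. What sits where in `[H]/N=[C:1](\[C:7](N)=[C:5](N)N)[CH2:2]C`?

A: C1 is the imine carbon. It carries the ethyl group through its methylene carbon C2, and it is joined to C7. C7 bears one amino group and is doubly bonded to C5, which bears two amino groups.

B: And the product, `C[CH2:2][C:5](N)(N)[C:7](N)=[C:1]=N`?

A: The ethyl group has changed its place. C2-C1 breaks and C2-C5 forms. C5 now has four single bonds: to C2, to C7 and to its two amino groups. C7-C5 drops to a single bond, and C7-C1 rises to a double bond. C1 keeps its double bond to nitrogen, so it ends with two double bonds, one on each side.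

B: So an ethyl group travels from one end of a three-carbon chain to the other, with C7 between the two ends. How high is the barrier for that? And how does the number depend on the level that is named with it?

A: The convention comes before any energy: the level is B3LYP-D3(BJ)/def2-SVP in the gas phase and the energies are given in electronic energy, unless something else is named; a barrier is counted from the minimum at the reactant end of the path. The saddle point and the minima on both sides were optimised there; the other levels are single points on those structures.

B: Then the barriers, level by level.

A: For the ethyl shift, the barrier in electronic energy above the minimum at the reactant end of the path in the gas phase, always with the saddle point and the minima on both sides as optimised at B3LYP-D3(BJ)/def2-SVP, comes to 81.7 kcal/mol at B3LYP-D3(BJ)/def2-SVP, 85.3 kcal/mol at M06-2X/def2-TZVP and 84.9 kcal/mol at ωB97M-V/def2-TZVP.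

B: What of the reaction energy between the two minima?

A: At the geometry's own level the calculation finds a 25.9 kcal/mol reaction energy in electronic energy between the minima at the two ends of the path at B3LYP-D3(BJ)/def2-SVP in the gas phase. Next stands a 21.6 kcal/mol reaction energy in electronic energy between the minima at the two ends of the path at M06-2X/def2-TZVP//B3LYP-D3(BJ)/def2-SVP in the gas phase. The third value is a 21.4 kcal/mol reaction energy in electronic energy between the minima at the two ends of the path at ωB97M-V/def2-TZVP//B3LYP-D3(BJ)/def2-SVP in the gas phase.

B: Now the shifts of the barrier against the geometry's own level, in the same order.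

A: Going from B3LYP-D3(BJ)/def2-SVP to M06-2X/def2-TZVP//B3LYP-D3(BJ)/def2-SVP, in electronic energy in the gas phase, raises the barrier, counted from the minimum at the reactant end of the path, by 3.7 kcal/mol.

B: And the remaining level?

A: Going from B3LYP-D3(BJ)/def2-SVP to ωB97M-V/def2-TZVP//B3LYP-D3(BJ)/def2-SVP, in electronic energy in the gas phase, raises the barrier, counted from the minimum at the reactant end of the path, by 3.2 kcal/mol.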